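Groups around the reacting atoms, straight from the drawing: `Brc1ccc([CH2:5][OH:9])cc1.C1CC[C:8](=[O:2])C1>>Brc1ccc([CH:5]=[O:9])cc1.C1CC[CH:8]([OH:2])C1`. On the left, C5 is a benzylic carbon carrying the hydroxyl oxygen O9, with H5 on C5 and H9 on O9. The benzene ring attached to C5 has bromine at the opposite position. The other partner is a ketone built on a five-membered carbon ring. Its carbonyl carbon C8 holds O2 by a double bond, and two ring methylene carbons flank C8.

Reading across the arrow, H5-C5 breaks and H5-C8 forms, while O9-H9 breaks and H9-O2 forms. C5-O9 rises to a double bond and C8-O2 drops to a single bond. The right side therefore has an aldehyde group on the benzene ring and a hydroxyl group on the five-membered ring.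

As drawn, from left to right, this step is an uncatalysed transfer of two hydrogens from an alcohol to a carbonyl group.

The saddle point and the minima on both sides were optimised at B3LYP-D3(BJ)/def2-SVP in the gas phase, and every other level in these notes is a single point on those geometries. Open questions: which way does the barrier shift at each other level, and by how much? How high is it at each one? What happens to the reaction energy? For the energies, unless something else is named, an energy here is an electronic energy at B3LYP-D3(BJ)/def2-SVP in the gas phase, and a barrier is counted from the separated molecules.

Shifts come first. Take the basis set on its own. In electronic energy in the gas phase, the change from B3LYP-D3(BJ)/def2-SVP to B3LYP-D3(BJ)/def2-TZVP//B3LYP-D3(BJ)/def2-SVP raises the barrier, counted from the separated molecules, by 5.0 kcal/mol. Now a different functional on the same basis set. In electronic energy in the gas phase, the change from B3LYP-D3(BJ)/def2-SVP to ωB97X-D/def2-SVP//B3LYP-D3(BJ)/def2-SVP raises the barrier, counted from the separated molecules, by 4.1 kcal/mol. Last, a different functional and a different basis set at once. In electronic energy in the gas phase, the change from B3LYP-D3(BJ)/def2-SVP to M06-2X/6-31G(d)//B3LYP-D3(BJ)/def2-SVP raises the barrier, counted from the separated molecules, by 7.5 kcal/mol.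

Now the barriers themselves, in the same sequence, beginning from the geometry's own level. The starting number is a 19.5 kcal/mol barrier in electronic energy above the separated molecules at B3LYP-D3(BJ)/def2-SVP in the gas phase. With the basis set changed, the calculation gives a 24.5 kcal/mol barrier in electronic energy above the separated molecules at B3LYP-D3(BJ)/def2-TZVP//B3LYP-D3(BJ)/def2-SVP in the gas phase. The different functional on the same basis set gives the step a 23.6 kcal/mol barrier in electronic energy above the separated molecules at ωB97X-D/def2-SVP//B3LYP-D3(BJ)/def2-SVP in the gas phase. With both changed, the step carries a 26.9 kcal/mol barrier in electronic energy above the separated molecules at M06-2X/6-31G(d)//B3LYP-D3(BJ)/def2-SVP in the gas phase.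

Then the reaction energies, same sequence again. The step starts with a reaction energy of 2.9 kcal/mol in electronic energy between the separate, relaxed molecules of the two sides at B3LYP-D3(BJ)/def2-SVP in the gas phase. Next comes a reaction energy of 3.5 kcal/mol in electronic energy between the separate, relaxed molecules of the two sides at B3LYP-D3(BJ)/def2-TZVP//B3LYP-D3(BJ)/def2-SVP in the gas phase. After that stands a reaction energy of 4.2 kcal/mol in electronic energy between the separate, relaxed molecules of the two sides at ωB97X-D/def2-SVP//B3LYP-D3(BJ)/def2-SVP in the gas phase. The final entry is a reaction energy of 3.9 kcal/mol in electronic energy between the separate, relaxed molecules of the two sides at M06-2X/6-31G(d)//B3LYP-D3(BJ)/def2-SVP in the gas phase.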